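A: Start at the reactant end of the path, with the ring closed as drawn: `O=[C:3]1[CH:9]=[C:2](c2ccco2)[C@@H:1]1F>>O=[C:3]=[CH:9]/[C:2](c1ccco1)=[CH:1]\F`.

B: Read me the left-hand side.

A: A four-membered ring of carbons, one of them a ketone carbonyl, with one double bond in the ring. A furan ring hangs on one of the alkene carbons, and a fluorine on the saturated ring carbon. By label: C3 is the carbonyl carbon, and its two ring neighbours are C9 and C1. C9 carries one hydrogen and is double-bonded to C2. C2 carries the furan ring and is singly bonded to C1. C1 carries the fluorine and one hydrogen.

B: And the right-hand side?

A: One molecule again, with the same atoms and an open chain. C3 is double-bonded to its oxygen and to C9, which makes a ketene unit. C9 is singly bonded to C2, and C2 is double-bonded to C1, which keeps its fluorine.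

B: So what has to change?

A: C3-C1 breaks. C3-C9 rises to a double bond. C2-C1 rises to a double bond. C9-C2 drops to a single bond. No new bond forms between atoms that were apart.

B: Does the furan ring take part?

A: None of its bonds stands among those four. It stays attached to C2 on both sides.

A: The step drawn here, read from left to right, is an electrocyclic ring opening of a cyclobutenone to a vinylketene.

B: What do your figures refer to?

A: The level is B3LYP-D3(BJ)/def2-SVP in the gas phase and the energies are given in electronic energy, unless something else is named; a barrier is counted from the minimum at the reactant end of the path. Bond orders are Wiberg bond orders in the IAO basis and charges are IAO charges.

B: Then here is what stays open. Does the path come in one stage or several? Where on it does the transition state lie? How high does it stand?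

A: On the shape, the path has a single stage.

B: Let us follow the one bond that breaks, C3-C1. Where does it get through its change?

A: C3-C1 reaches half of its change at 48% of the stretch of the path in which the bonds change.

B: What does the molecule look like around there?

A: The ring bond is the thing to look at, along with the energy: at 49% of the stretch of the path in which the bonds change the electronic energy at B3LYP-D3(BJ)/def2-SVP in the gas phase is 32.7 kcal/mol above the minimum at the reactant end of the path, with C3-C1 at 2.07 Å (bond order 0.47).

B: Is that the top of the path?

A: The saddle point is the place to look at next: the transition state lies at 55% of the stretch of the path in which the bonds change. Judged by how far the bond changes have come, the transition state is central.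

B: How high does it stand?

A: The climb comes out as a 33.1 kcal/mol barrier in electronic energy above the minimum at the reactant end of the path at B3LYP-D3(BJ)/def2-SVP in the gas phase. Beside it stands a 36.6 kcal/mol barrier in electronic energy above the minimum at the reactant end of the path at ωB97M-V/def2-TZVP//B3LYP-D3(BJ)/def2-SVP in the gas phase.

B: Now past the saddle point. What remains of C3-C1 at the close of the stretch?

A: Read the ring bond there: at 100% of the stretch of the path in which the bonds change the electronic energy at B3LYP-D3(BJ)/def2-SVP in the gas phase is 18.5 kcal/mol above the minimum at the reactant end of the path, with C3-C1 at 2.51 Å (bond order 0.09). The point at 100% of that stretch is not the path's end: its energy stands 21.3 kcal/mol above the minimum at the product end of the path. The step has a -2.8 kcal/mol reaction energy in electronic energy between the minima at the two ends of the path at B3LYP-D3(BJ)/def2-SVP in the gas phase.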